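What does exchanging the group at the end of the alkyne's side chain do to the barrier and the transition state of a cycloaddition of ethyl azide?

The acetoxymethyl member is drawn as `CC[N:4]=[N+:7]=[N-:9].CC(=O)OCC[C:6]#[CH:3]>>CC[n:4]1[n:7][n:9][cH:3][c:6]1CCOC(C)=O`, and the oxazol-2-yl member as `CC[N:4]=[N+:7]=[N-:9].c1coc(C[C:6]#[CH:3])n1>>CC[n:4]1[n:7][n:9][cH:3][c:6]1Cc1ncco1`. In both, N4 of the azide carries the ethyl group, N7 is the central nitrogen and N9 the terminal one. On the alkyne, C3 carries hydrogen and C6 carries a methylene. Two bonds form, N4-C6 and N9-C3, and these close the triazole ring. The exchanged group stands on neither of these atoms. It sits on the methylene attached to C6: in one member that methylene carries the acetoxymethyl group, and in the other it carries an oxazole ring, joined through the carbon between the ring oxygen and the ring nitrogen.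

From the structures alone, the forecaster reasoned that a saturated carbon would insulate C6 from either group and that its influence should be weak and mostly inductive. The forecaster judged the oxazole ring to be the stronger electron-withdrawing group, and it thought that the ester group would pull more softly from one methylene further away. The forecaster reasoned that a mild pull on the alkyne should speed the cycloaddition, and it reasoned that the same pull should work against the polarization of this regiochemistry, so the two effects would largely cancel. The forecaster concluded that the two barriers would be nearly indistinguishable, with the oxazol-2-yl member marginally lower.

The level here is ωB97M-V/def2-TZVP//B3LYP-D3(BJ)/def2-SVP in the gas phase and the kind of energy electronic energy, save where another is named; a barrier is measured from the separated molecules. The blind forecast that the two barriers would come out about the same does not hold: the barrier in electronic energy above the separated molecules at ωB97M-V/def2-TZVP//B3LYP-D3(BJ)/def2-SVP in the gas phase for the oxazol-2-yl member, 17.0 kcal/mol, is lower than that for the acetoxymethyl member, 19.1 kcal/mol. On the size of the gap, the blind forecast of 0.6 kcal/mol for the gap between the two barriers in electronic energy above the separated molecules at ωB97M-V/def2-TZVP//B3LYP-D3(BJ)/def2-SVP in the gas phase came out 1.5 kcal/mol too small. Across the change of group, the barrier in electronic energy above the separated molecules at ωB97M-V/def2-TZVP//B3LYP-D3(BJ)/def2-SVP in the gas phase of the oxazol-2-yl member lies 2.1 kcal/mol below that of the acetoxymethyl member.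

Now the transition states. The exchanged group stands one carbon away from C6. The bond to ask about next is N4-C6, with its partner N9-C3. In the optimised structures, N9-C3 at the transition state of the acetoxymethyl member, 2.10 Å, is shorter than N4-C6, 2.24 Å. In the other member, N9-C3 at the transition state of the oxazol-2-yl member, 2.12 Å, is shorter than N4-C6, 2.23 Å.

How far each bond has come is the next question. The bond orders are of Wiberg's kind, in the IAO basis, at B3LYP-D3(BJ)/def2-SVP. N9-C3 and N4-C6 are about equally far along at the transition state of the acetoxymethyl member, and N9-C3 and N4-C6 are about equally far along at the transition state of the oxazol-2-yl member. On the position along the path, the transition state is early in both members. Set side by side, the two members are about the same in the N4-C6 distance, the N9-C3 distance, the mean share of their change in bond order that the two forming bonds have made and the synchronicity, all at the transition state.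

Where the step ends is the remaining point. The products are `CCn1nncc1CCOC(C)=O` and `CCn1nncc1Cc1ncco1`. For this pair of triazoles, the reaction energy in electronic energy between the separate, relaxed molecules of the two sides at ωB97M-V/def2-TZVP//B3LYP-D3(BJ)/def2-SVP in the gas phase for the oxazol-2-yl member, -78.1 kcal/mol, is lower than that for the acetoxymethyl member, -76.9 kcal/mol. Last, the barriers once more: the barrier in electronic energy above the separated molecules at B3LYP-D3(BJ)/def2-SVP in the gas phase for the oxazol-2-yl member, 10.2 kcal/mol, is lower than that for the acetoxymethyl member, 12.0 kcal/mol.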